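The bonds to be made can be read off `OC/[CH:3]=[CH:9]/[CH:7]=[CH:8]/CCC[CH:4]=[CH2:5]>>OC[C@H:3]1[CH2:5][C@@H:4]2CCC[C@H:8]2[CH:7]=[CH:9]1`: C8-C4 forms and C3-C5 forms. Of the drawn double bonds, C9-C3 drops to a single bond, C8-C7 drops to a single bond and C4-C5 drops to a single bond, while C7-C9 rises to a double bond. Three methylene groups tie C8 to C4, and the hydroxymethyl group stays on C3. The product carries a six-membered ring fused to a five-membered ring.

As drawn, from left to right, this step is an intramolecular Diels-Alder reaction.

What stands between the two ends? The calculation locates a saddle point, optimised at B3LYP-D3(BJ)/def2-SVP in gas phase, and the minima on both sides come from the same optimisation level. At this saddle point the ring fusion is trans. Every other level below is a single point on those geometries.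

How high is the barrier at the geometry's own level, and what is the reaction energy there? Energies are given in electronic energy at B3LYP-D3(BJ)/def2-SVP in the gas phase and a barrier is counted from the reactant at its lowest located minimum, unless something else is named. The step has a 24.2 kcal/mol barrier at B3LYP-D3(BJ)/def2-SVP in the gas phase, in electronic energy, above the reactant at its lowest located minimum. Between its two ends the calculation finds a -32.2 kcal/mol reaction energy at B3LYP-D3(BJ)/def2-SVP in the gas phase, in electronic energy, between the reactant and the product, each at its lowest located minimum.

What does the number become when the basis set stays and the level is B3LYP/def2-SVP? On those geometries the calculation yields a 30.2 kcal/mol barrier at B3LYP/def2-SVP//B3LYP-D3(BJ)/def2-SVP in the gas phase, in electronic energy, above the reactant at its lowest located minimum. From B3LYP-D3(BJ)/def2-SVP to B3LYP/def2-SVP//B3LYP-D3(BJ)/def2-SVP the barrier, counted from the reactant at its lowest located minimum, rises by 6.0 kcal/mol; both barriers are in electronic energy in the gas phase. For the two ends it yields a -26.6 kcal/mol reaction energy at B3LYP/def2-SVP//B3LYP-D3(BJ)/def2-SVP in the gas phase, in electronic energy, between the reactant and the product, each at its lowest located minimum.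

And when the functional stays and the basis set changes, as in B3LYP-D3(BJ)/def2-TZVP? Here the step carries a 25.9 kcal/mol barrier at B3LYP-D3(BJ)/def2-TZVP//B3LYP-D3(BJ)/def2-SVP in the gas phase, in electronic energy, above the reactant at its lowest located minimum. From B3LYP-D3(BJ)/def2-SVP to B3LYP-D3(BJ)/def2-TZVP//B3LYP-D3(BJ)/def2-SVP the barrier, counted from the reactant at its lowest located minimum, rises by 1.7 kcal/mol; both barriers are in electronic energy in the gas phase. The two ends are now apart by a -25.5 kcal/mol reaction energy at B3LYP-D3(BJ)/def2-TZVP//B3LYP-D3(BJ)/def2-SVP in the gas phase, in electronic energy, between the reactant and the product, each at its lowest located minimum.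

What of a different functional on the smaller pair of geometries' basis set, ωB97X-D/def2-SVP? On the same geometries the step comes out with a 27.6 kcal/mol barrier at ωB97X-D/def2-SVP//B3LYP-D3(BJ)/def2-SVP in the gas phase, in electronic energy, above the reactant at its lowest located minimum. From B3LYP-D3(BJ)/def2-SVP to ωB97X-D/def2-SVP//B3LYP-D3(BJ)/def2-SVP the barrier, counted from the reactant at its lowest located minimum, rises by 3.4 kcal/mol; both barriers are in electronic energy in the gas phase. Its figure for the two ends is a -40.4 kcal/mol reaction energy at ωB97X-D/def2-SVP//B3LYP-D3(BJ)/def2-SVP in the gas phase, in electronic energy, between the reactant and the product, each at its lowest located minimum.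

How does that functional stand with the triple-zeta basis set, in ωB97X-D/def2-TZVP? The calculation arrives at a 29.4 kcal/mol barrier at ωB97X-D/def2-TZVP//B3LYP-D3(BJ)/def2-SVP in the gas phase, in electronic energy, above the reactant at its lowest located minimum. From B3LYP-D3(BJ)/def2-SVP to ωB97X-D/def2-TZVP//B3LYP-D3(BJ)/def2-SVP the barrier, counted from the reactant at its lowest located minimum, rises by 5.2 kcal/mol; both barriers are in electronic energy in the gas phase. For the two ends it arrives at a -34.2 kcal/mol reaction energy at ωB97X-D/def2-TZVP//B3LYP-D3(BJ)/def2-SVP in the gas phase, in electronic energy, between the reactant and the product, each at its lowest located minimum.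

One level remains, and it differs from the geometry's own level in functional and basis set alike: what does M06-2X/6-311+G(d,p) give on those geometries? On those geometries the step comes to a 26.5 kcal/mol barrier at M06-2X/6-311+G(d,p)//B3LYP-D3(BJ)/def2-SVP in the gas phase, in electronic energy, above the reactant at its lowest located minimum. From B3LYP-D3(BJ)/def2-SVP to M06-2X/6-311+G(d,p)//B3LYP-D3(BJ)/def2-SVP the barrier, counted from the reactant at its lowest located minimum, rises by 2.3 kcal/mol; both barriers are in electronic energy in the gas phase. For the two ends it comes to a -33.8 kcal/mol reaction energy at M06-2X/6-311+G(d,p)//B3LYP-D3(BJ)/def2-SVP in the gas phase, in electronic energy, between the reactant and the product, each at its lowest located minimum.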